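`CS[C:3](=[S:6])[O:4][CH2:2]/[CH:5]=[CH:8]/OC(C)=O`

Student: How does S6 get from its double bond to C3 onto C8 in this step, and what does the path look like on the way?

Tutor: Start with the two bonds that the drawing demands: S6-C8 forms and O4-C2 breaks. Here is the reaction, with the reacting atoms labelled: `CS[C:3](=[S:6])[O:4][CH2:2]/[CH:5]=[CH:8]/OC(C)=O>>CS[C:3]([S:6][C@@H:8](OC(C)=O)[CH:5]=[CH2:2])=[O:4]`. As drawn, from left to right, this step is a [3,3] rearrangement of an O-allylic thiono compound to the S-allylic thiolo compound, drawn as one step.

Read the left side atom by atom. C3 carries the methylthio group, a double bond to S6 and a single bond to O4. O4 is joined to C2, a methylene carbon; C2 is joined to C5; C5 has a double bond to C8; and C8 carries the acetate group. On the right side, S6 is bonded to C3 and to C8, C8 still holds its acetate group and is now a stereocentre, and C5 has a double bond to C2, which has become a terminal methylene carbon.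

Two pairs of further changes come with the drawing. C3-O4 rises to a double bond, while S6-C3 drops to a single bond. In the chain, C2-C5 rises to a double bond and C5-C8 drops to a single bond. Walking from S6 through C3, O4, C2, C5 and C8 and back to S6 closes a ring of six atoms. At the transition state these atoms lie roughly as in the boat form of cyclohexane, not as in its chair form.

Two conventions will carry us along the path. The setting, unless another is named: electronic energy, B3LYP-D3(BJ)/def2-SVP, the gas phase, with a barrier measured from the minimum at the reactant end of the path. By bond order is meant the Wiberg bond order in the IAO basis, by charge the IAO charge.

Now walk the path. Look at S6 and C8, then at O4 and C2: once 3% of the stretch of the path in which the bonds change lies behind, the electronic energy at B3LYP-D3(BJ)/def2-SVP in the gas phase has come to 13.5 kcal/mol above the minimum at the reactant end of the path; S6-C8 measures 2.82 Å (bond order 0.05), O4-C2 measures 1.54 Å (0.80).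

Where does the transition state lie on this stretch? The transition state comes at 36% of the stretch of the path in which the bonds change. How high does it stand? In the calculation the climb is a barrier of 23.2 kcal/mol above the minimum at the reactant end of the path, in electronic energy at B3LYP-D3(BJ)/def2-SVP in the gas phase. Beside it stands a barrier of 28.3 kcal/mol above the minimum at the reactant end of the path, in electronic energy at ωB97M-V/def2-TZVP//B3LYP-D3(BJ)/def2-SVP in the gas phase. How far have the two bonds come at that point? The two forming and breaking bonds have made 45% of their change in bond order at the transition state, on average: by that measure (under 40% early, over 60% late) it is central; where it lies on the way, in per cent of the stretch, is another measure.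

Do S6-C8 and O4-C2 change together, or one after the other? Along the path O4-C2 changes before S6-C8. At what point has each of them gone through the middle of its change? O4-C2 has made half of its change by 29% of the stretch of the path in which the bonds change, and S6-C8 has made half of its change by 55% of that stretch. O4-C2 is further along than S6-C8 at the transition state. Along the path the bonds change in one stage.

Return to S6 and C8, then to O4 and C2: once 100% of the stretch of the path in which the bonds change lies behind, the electronic energy at B3LYP-D3(BJ)/def2-SVP in the gas phase has come to 8.6 kcal/mol above the minimum at the reactant end of the path; S6-C8 measures 2.00 Å (bond order 0.85), O4-C2 measures 2.60 Å (0.02).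

From the point at 100% of that stretch the energy has 14.3 kcal/mol yet to fall to the minimum at the product end of the path. The step comes out with a reaction energy that comes to -5.7 kcal/mol between the minima at the two ends of the path, in electronic energy at B3LYP-D3(BJ)/def2-SVP in the gas phase.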